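The reactant `N([N:2]=[O:4])[NH2:8]` is an open chain. A central nitrogen carries two groups: the nitroso group, made of N2 and O4, and a terminal amino group, whose nitrogen is N8 and one of whose hydrogens is H8. The product `[nH]1[n:2]([OH:4])[nH:8]1` is a ring of three nitrogens, and N2 carries a hydroxyl group in it.

Which bonds must change to get from one to the other? N8-N2 forms and closes the ring. N8-H8 breaks, and O4-H8 forms. The drawn double bond N2-O4 drops to a single bond. The four reacting atoms N2, O4, H8 and N8 make up a ring of four atoms at the transition state.

What would one expect from the structures alone? The forecaster reasoned that the lone pair on the amino nitrogen would attack the nitroso nitrogen as the opening motion. It reasoned that this closure would push electron density onto the oxygen, which would then pull the hydrogen off the amino nitrogen. The ring closure was therefore expected to come ahead of the loss of the hydrogen from nitrogen. The forecaster argued that closure and hydrogen shift should be driven by different electronic changes, so that the path should run in two stages through its one saddle. The forecaster judged that the step would cost energy overall, so the transition state should be late. The forecaster reasoned that the barrier would have to pay for that cost, for the breaking of the nitrogen-hydrogen bond and for the making of the small ring.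

Two conventions are needed to follow the path. For the energies, barriers are counted from the minimum at the reactant end of the path; unless something else is named they are given in electronic energy, in the gas phase, at B3LYP-D3(BJ)/def2-SVP. For the bonds, by bond order is meant the Wiberg bond order in the IAO basis, by charge the IAO charge.

Where do the atoms stand in the middle of the stretch? The thing to look at is the distance between the two nitrogens beside the place of the hydrogen: 53% into the stretch of the path in which the bonds change, the electronic energy at B3LYP-D3(BJ)/def2-SVP in the gas phase stands at 57.6 kcal/mol above the minimum at the reactant end of the path; O4-H8 is 1.93 Å long (bond order 0.03), N8-N2 is 1.66 Å long (0.53), N8-H8 is 1.02 Å long (0.86).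

Where does the summit lie? In the calculation, the transition state comes at 77% of the stretch of the path in which the bonds change. On its position: the blind forecast that the transition state would be late does not hold: judged by how far the bond changes have come, the transition state is central.

What is left to do near the product end? The hydrogen and its two partners are the atoms to watch there: 97% into the stretch of the path in which the bonds change, the electronic energy at B3LYP-D3(BJ)/def2-SVP in the gas phase stands at 52.7 kcal/mol above the minimum at the reactant end of the path; O4-H8 is 0.98 Å long (bond order 0.77), N8-N2 is 1.51 Å long (0.97), N8-H8 is 1.71 Å long (0.11).

Do the bonds change one after the other? For the ring bond, N8-N2 reaches half of its change at 51% of the stretch of the path in which the bonds change, and for the bond from nitrogen to hydrogen, N8-H8 reaches half of its change at 79% of that stretch. On the sequence: the blind forecast that N8-N2 would change before N8-H8 along the path holds: along the path N8-H8 lags behind N8-N2. For the new bond to oxygen, along the path O4-H8 lags behind N8-N2.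

Does that sequence divide the path? On its shape: the blind forecast that the path would run in two stages does not hold: the path has a single stage.

How high is the summit? The calculation gives a barrier of 80.4 kcal/mol in electronic energy above the minimum at the reactant end of the path at B3LYP-D3(BJ)/def2-SVP in the gas phase. With the second functional on the same geometries it gives a barrier of 74.8 kcal/mol in electronic energy above the minimum at the reactant end of the path at ωB97M-V/def2-TZVP//B3LYP-D3(BJ)/def2-SVP in the gas phase. On the height: the blind forecast of 55.0 kcal/mol for the barrier in electronic energy above the minimum at the reactant end of the path at B3LYP-D3(BJ)/def2-SVP in the gas phase came out 25.4 kcal/mol too low.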